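`c1ccc([CH2:7][C:6][Cl:2])nc1`

Two bonds have to be dealt with in this case: H7-C6 has to form and H7-C7 has to break. The step as drawn is `c1ccc([CH2:7][C:6][Cl:2])nc1>>c1ccc(/[CH:7]=[CH:6]\[Cl:2])nc1`. As drawn, from left to right, this step is a 1,2-shift of hydrogen in a singlet carbene. The reactant `[Cl:2][C:6][CH2:7]c1ccccn1` has a carbon, C6, that holds Cl2 and is joined to C7, with no hydrogen on it. C7 stands between C6 and the ring and carries two hydrogens, of which H7 is one. The ring has six members, one of them a nitrogen, and it is drawn alike on both sides of the arrow. Its nitrogen is the neighbour of the ring carbon that bears the side chain. Drawn on the left, C7-C6 is a single bond. In the drawn product `[Cl:2]/[CH:6]=[CH:7]\c1ccccn1`, the former H7 sits on C6, C7 keeps one hydrogen, and Cl2 remains on C6. C7-C6 rises to a double bond. H7 therefore has to pass from C7 to its neighbour C6, a shift across one carbon-carbon bond.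

Along the path the bonds change in one stage. For the path itself, here the level is B3LYP-D3(BJ)/def2-SVP in the gas phase, energies are told in electronic energy and a barrier is measured from the minimum at the reactant end of the path, save where something else is named. By bond order is meant the Wiberg bond order in the IAO basis, by charge the IAO charge. The structures leave three matters open: where the transition state lies, how far the changing bonds have come there, and how high it stands.

Take H7 with its two carbon partners, C6 and C7: 23% into the stretch of the path in which the bonds change, the electronic energy at B3LYP-D3(BJ)/def2-SVP in the gas phase stands at 6.5 kcal/mol above the minimum at the reactant end of the path; H7-C6 is 1.68 Å long (bond order 0.16), H7-C7 is 1.15 Å long (0.74). Where, then, does the transition state lie along this stretch? 48% of the stretch of the path in which the bonds change lies before the transition state. How far have the forming and breaking bonds come at that point, in bond order? At the transition state the two forming and breaking bonds stand, on average, at 39% of their change in bond order; under 40% counts as early and over 60% as late, so it is early; the per cent of the stretch measures something else, the place on the way. And how high does the transition state stand? The calculation gives a barrier that comes to 9.8 kcal/mol in electronic energy above the minimum at the reactant end of the path at B3LYP-D3(BJ)/def2-SVP in the gas phase. Beside it stands a barrier that comes to 10.7 kcal/mol in electronic energy above the minimum at the reactant end of the path at ωB97M-V/def2-TZVP//B3LYP-D3(BJ)/def2-SVP in the gas phase.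

What has become of H7-C6 and H7-C7 further along the stretch? 97% into the stretch of the path in which the bonds change, the electronic energy at B3LYP-D3(BJ)/def2-SVP in the gas phase stands at 21.2 kcal/mol below the minimum at the reactant end of the path; H7-C6 is 1.13 Å long (bond order 0.88), H7-C7 is 1.73 Å long (0.05). The path goes on beyond the point at 97% of that stretch: the energy there is still 43.0 kcal/mol above the minimum at the product end of the path. The calculation finds a -64.2 kcal/mol reaction energy in electronic energy between the minima at the two ends of the path at B3LYP-D3(BJ)/def2-SVP in the gas phase.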